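How far along its path does the saddle point of this step lie, and does that go with the other steps of its class?

Let us begin at the reactant end of the path, where every bond is still as drawn on the left. The reaction as drawn is `CC[C:8](=[O:1])[CH:7]=[C:10]=[O:9].C[C:3]#[CH:4]>>CC[c:8]1[o:1][cH:4][c:3](C)[c:10](=[O:9])[cH:7]1`. The step drawn here, read from left to right, is a [4+2] cycloaddition of an alpha-oxoketene with an alkyne to a 4H-pyran-4-one.

Now take the two molecules one at a time, as they stand at that reactant end. The alpha-oxoketene is `CC[C:8](=[O:1])[CH:7]=[C:10]=[O:9]`. Its chain starts from an ethyl group, which is attached to C8, a ketone carbon double-bonded to O1. C8 is single-bonded to C7, which carries one hydrogen. C7 is double-bonded to C10, and C10 is double-bonded to O9. C10 is therefore the central carbon of the ketene unit, and it carries no hydrogen. The alkyne is `C[C:3]#[CH:4]`. Its triple bond joins C3, which carries a methyl group, to C4, the terminal carbon, which carries one hydrogen.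

Two bonds form in this step. O1-C4 is a new bond from the ketone oxygen to the alkyne carbon that bears the hydrogen. C10-C3 is a new bond from the central ketene carbon to the alkyne carbon that bears the methyl group. No bond breaks as drawn. The rest is a change of bond order along the chain. O1-C8 drops to a single bond, C8-C7 rises to a double bond, and C7-C10 drops to a single bond. C4-C3 goes from a triple bond to a double bond. O9 stays on C10 as a carbonyl oxygen.

At the product end of the path stands `CC[c:8]1[o:1][cH:4][c:3](C)[c:10](=[O:9])[cH:7]1`. Its ring has six atoms: O1, C8, C7, C10, C3 and C4, in that order around the ring. The ethyl group stands on C8, next to the ring oxygen O1. C7 keeps its hydrogen and lies between C8 and C10. The methyl group stands on C3, next to the carbonyl carbon C10, and the hydrogen on C4 stands next to O1. Neither the ethyl group nor the methyl group takes part in any bond change as drawn.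

Counted from the complex of the two partners, the energies are electronic, at B3LYP-D3(BJ)/def2-SVP in the gas phase; how far a bond has come is measured by the share made of its change in Wiberg bond order from end to end of the path. The barrier comes to 21.9 kcal/mol, the reaction energy to -57.2 kcal/mol. The saddle point has O1-C4 at 2.19 Å (bond order 0.20) and C10-C3 at 2.14 Å (bond order 0.31). The 244 steps of its class, computed alike, have a median of 24% for how far the two forming bonds have come at the saddle point, and eight of ten lie between 15% and 27%; here it is 23% on the mean: this step lies inside that span. Up to a reaction energy of -58.4 kcal/mol, their median, these steps make up the more downhill half, with saddle points at a median of 23%; the other half at 25%: in this class the bonds have come less far at the saddle points of the more downhill steps; this step is of the less downhill half. Beside two other classes computed alike, from the most downhill on, each with its median reaction energy and the median of how far the bonds have come at its saddle points: this step's own class, 244 steps: -58.4 kcal/mol, 24%; 96 steps of the kind a [2,3]-sigmatropic rearrangement of an allylic sulfoxide or selenoxide (the Mislow-Evans type): -10.2 kcal/mol, 45%; 701 steps of the kind an electrocyclic ring opening of a cyclobutenone to a vinylketene: -1.1 kcal/mol, 59%. In 0 of every 100 steps of this step's class the bond that stands in O1-C4's place is further along at the saddle point than the one in C10-C3's, in 67 the other way round; in 33 the two are level or no call can be made; for this step no call can be made. On a next step of this step's class allow for 9 points to either side of the class's median: eight of ten or more of its steps lie within that; less far the more downhill that next step is. At the more reliable ωB97M-V/def2-TZVP the median reaction energy for the [2,3]-sigmatropic rearrangement of an allylic sulfoxide or selenoxide would be about -1 kcal/mol in place of -10.2 kcal/mol. By experiment, the equilibrium between an allylic sulfoxide and its sulfenate usually lies on the side of the sulfoxide.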